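I begin with what the forecaster could see. It could see the structures, the bonds that change, the level, the medium and the question. It could see no number of the calculation. I start from the same place, so I write the step down as drawn: `C1CCC(/[N:6]=[CH:4]/[CH:1]=[CH:9]\[CH3:5])C1>>C1CCC([NH:6]/[CH:4]=[CH:1]\[CH:9]=[CH2:5])C1`.

As drawn, from left to right, this step is a [1,5] sigmatropic shift of hydrogen from a methyl group, cis to the imine carbon and facing the lone pair of nitrogen, to the nitrogen of a 1-azadiene, giving a dienamine.

I read the atoms off the drawing. The methyl carbon C5 carries H5. N6 is the imine nitrogen, double-bonded to C4. C1 and C9 share the other double bond, and C1 is joined to C4. The drawing fixes the changes. H5-C5 breaks. H5-N6 forms. C5-C9 rises to a double bond, and so does C1-C4. C9-C1 drops to a single bond, and C4-N6 does too. That settles the atoms, and I commit to that map.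

Now the forecast, step by step. The forecaster reasoned that stretching a carbon-hydrogen bond would be costly. It reasoned that the lone pair and electronegativity of nitrogen should stabilise the travelling hydrogen. It also reasoned that the alkyl group on nitrogen should help nitrogen accept the hydrogen. A plain methyl group should give no extra help at the carbon end. The forecaster concluded that the barrier should lie below that of a bare hydrocarbon. It judged that the dienamine would lie above the imine, and it concluded that the transition state should be central. The forecaster expected the hydrogen to sit a little closer to nitrogen, because nitrogen-hydrogen bonds should be shorter than carbon-hydrogen bonds.

That is the whole forecast. I turn to the calculation, and I take the shape of the path to begin with. The path runs in one stage. The saddle point has a single imaginary frequency of 1812i cm-1. What moves in that mode? Of the stretching of the two forming and breaking bonds in the imaginary mode, H5-N6 makes up 53%. Of the stretching of the two forming and breaking bonds in the imaginary mode, H5-C5 makes up 47%.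

Next come the distances, starting at the carbon end. The reactant carries an H5-C5 distance of 1.10 Å at the reactant end of the path. The saddle point has an H5-C5 distance of 1.40 Å at the transition state. The forecast of 1.40 Å for H5-C5 came out exactly right, which counts as a hit.

I cross to the nitrogen end. The optimised saddle point has an H5-N6 distance of 1.33 Å. The forecast of 1.30 Å for H5-N6 came out 0.03 Å too short, which counts as a hit. The dienamine has an H5-N6 distance of 1.02 Å at the product end of the path.

The geometry is done, so I move on to the electrons. The bond orders are of Wiberg's kind, in the IAO basis and the charges are IAO charges, at B3LYP-D3(BJ)/def2-SVP. I read the two bonds to the hydrogen at the saddle point: H5-N6 with a bond order of 0.45 at the transition state and H5-C5 with a bond order of 0.44. The chain comes next. One pair shows C5-C9 with a bond order of 1.35 and C1-C4 with a bond order of 1.33. The remaining pair shows C9-C1 with a bond order of 1.49 and C4-N6 with a bond order of 1.54.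

How far has each bond to the hydrogen come? H5-N6 has made 49% of its change in bond order. H5-C5 has made 53% of its change in bond order. On average the two forming and breaking bonds stand at 51% of their change in bond order. The blind forecast that the transition state would be central holds: this is a central transition state.

Charges get one pass, each atom set beside itself. The reactant has H5 with a charge of 0.16 e at the reactant end of the path, and the saddle point has H5 with a charge of 0.21 e at the transition state. The reactant has C5 with a charge of -0.40 e at the reactant end of the path, and the saddle point has C5 with a charge of -0.46 e at the transition state. The reactant has N6 with a charge of -0.28 e at the reactant end of the path, and the saddle point has N6 with a charge of -0.27 e at the transition state.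

Only the climb is left. I fix the convention for it: energies are given in electronic energy at ωB97M-V/def2-TZVP//B3LYP-D3(BJ)/def2-SVP in the gas phase and a barrier is counted from the minimum at the reactant end of the path, unless something else is named. Does the medium touch the climb? At B3LYP-D3(BJ)/def2-SVP, in electronic energy, the SMD (solvation model based on density) continuum model of acetonitrile in place of the gas phase moves the barrier, counted from the minimum at the reactant end of the path, by 0.0 kcal/mol: the two values count as about the same. At B3LYP-D3(BJ)/def2-SVP, in electronic energy, the SMD (solvation model based on density) continuum model of toluene in place of the gas phase moves the barrier, counted from the minimum at the reactant end of the path, by 0.1 kcal/mol: the two values count as about the same. I write down the whole ladder of methods. With the saddle point and the minima on both sides kept as optimised at B3LYP-D3(BJ)/def2-SVP, the barrier in electronic energy above the minimum at the reactant end of the path in the gas phase comes to 26.3 kcal/mol at B3LYP-D3(BJ)/def2-SVP, 28.5 kcal/mol at M06-2X/6-311+G(d,p), 28.6 kcal/mol at ωB97X-D/6-311+G(d,p), 28.8 kcal/mol at ωB97X-D/def2-TZVP and 29.5 kcal/mol at ωB97M-V/def2-TZVP. The blind forecast of 34.0 kcal/mol for the barrier in electronic energy above the minimum at the reactant end of the path at ωB97M-V/def2-TZVP//B3LYP-D3(BJ)/def2-SVP in the gas phase came out 4.5 kcal/mol too high.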